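The question is which bonds change in the step `C[C:5]#[N+:8][N-:1][C:4](c1ccc(Cl)cc1)=[C:3](C)[CH3:7]>>C/[CH:5]=[N:8]/[N:1]=[C:4](/c1ccc(Cl)cc1)[C:3](C)=[CH2:7]`, and what barrier the calculation gives for it. In the reactant `C[C:5]#[N+:8][N-:1][C:4](=[C:3](C)[CH3:7])c1ccc(Cl)cc1`, C5 carries a methyl group and is triply bonded to N8, which bears the formal positive charge. N1 bears the formal negative charge and is bonded to N8 and to C4. C4 carries a phenyl ring with chlorine in the para position and is double-bonded to C3. C3 carries two methyl groups; C7 is the carbon of one of them, and H7 is one of the three hydrogens on C7.

The step drawn here, read from left to right, is a [1,6] shift of hydrogen from a methyl group, cis to the dipole on the far carbon of the vinyl group, to the nitrile carbon of an N-vinyl nitrile imine, giving an azine.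

This shift is one of two rival steps of this nitrile imine, and this calculation does not show it to beat the other, ring closure to a 4H-pyrazole.

The product is the azine `[CH2:7]=[C:3](C)/[C:4](=[N:1]\[N:8]=[CH:5]\C)c1ccc(Cl)cc1`. The chain from C7 to C5 runs through C3, C4, N1 and N8, and H7 passes from one end of that chain to the other: H7-C7 breaks and H7-C5 forms. C7-C3 rises to a double bond, which leaves C7 as a methylene end on C3, beside a methyl group. C3-C4 drops to a single bond, and C4-N1 rises to a double bond. N8-C5 drops to a double bond. In the azine, C5 carries the former H7 beside its methyl group, and neither nitrogen bears a formal charge.

Each barrier stands above the reactant at its lowest located minimum; the structures are the gas-phase ones throughout, and a solvent model is laid on them in single-point calculations; all barriers rest on electronic energies from B3LYP-D3(BJ)/def2-SVP.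

This step has a barrier of 22.4 kcal/mol in the gas phase and one of 21.4 kcal/mol in a conductor-like polarizable continuum model of acetonitrile; the shift with the change of medium is -1.0 kcal/mol.

Among the steps counted for the class, 99 in all, the median of the shifts is -0.7 kcal/mol, and -1.1 kcal/mol to -0.3 kcal/mol is the span of eight in ten; this step belongs to those counted and lies within that span.

As for a further step of this class, the barrier in the conductor-like model of acetonitrile is estimated as the one in the gas phase less 0.7 kcal/mol, the margin being 0.4 kcal/mol, the farthest that the span runs from its median; that margin is on the change of medium alone; with 0.4 kcal/mol of margin on 0.7 kcal/mol, eight cases of ten share the sign of the shift, while its size runs from -1.1 kcal/mol to -0.3 kcal/mol: which way is settled, how far is not.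

Worked through for this step, 22.4 kcal/mol less 0.7 kcal/mol equals 21.7 kcal/mol; the barrier computed in the conductor-like model of acetonitrile is 21.4 kcal/mol; the gap, 0.3 kcal/mol, lies inside the margin; the barrier in the gas phase, left as it is, lies 1.0 kcal/mol from the value computed in the conductor-like model of acetonitrile.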